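How far along its path does the saddle point of this step lie, and where does that place the step among others of its class?

At the reactant end of the path, before any bond has started to change, there is one molecule, `CCC1=C(C(C)(C)C)OC(=O)C1=O`, and the step as drawn is `CC[C:6]1=[C:3](C(C)(C)C)[O:10][C:7](=[O:8])[C:4]1=[O:1]>>CC[C:6]([C:3](C(C)(C)C)=[O:10])=[C:4]=[O:1].[C-:7]#[O+:8]`. As drawn, from left to right, this step is a loss of carbon monoxide from a furan-2,3-dione to an alpha-oxoketene.

The reactant is a five-membered ring made of C6, C3, O10, C7 and C4, with O10 as its one ring oxygen. C3 and C6 are joined by the carbon-carbon double bond of the ring. C4 carries O1 as a ketone carbonyl. C7 carries O8 as the carbonyl of a cyclic ester, and it stands between O10 and C4, so the two carbonyl carbons are direct neighbours in the ring.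

The groups beyond the ring are few. An ethyl group is attached to C6, which is the ring neighbour of C4. A tert-butyl group is attached to C3, which is the ring neighbour of O10. C4 and C7 bear no carbon group at all: each has its two ring bonds and its carbonyl oxygen.

Two bonds break in this step, and both of them end at C7: O10-C7 breaks, and C7-C4 breaks. No new link between two separate atoms appears anywhere. The two cuts take C7 and O8 out of the ring as one unit, so the ring opens and carbon monoxide, `[C-:7]#[O+:8]`, leaves. In that unit C7-O8 rises to a triple bond.

The remaining atoms form the open chain O10, C3, C6, C4, O1, and the bonds along it are redrawn. O10-C3 rises to a double bond, so O10 becomes the oxygen of a ketone whose carbonyl carbon carries the tert-butyl group. C6-C3 drops to a single bond. C4-C6 rises to a double bond, so C4 is doubly bonded to both C6 and O1, which is the ketene unit. The product `CC[C:6](=[C:4]=[O:1])[C:3](=[O:10])C(C)(C)C` therefore has C6 bearing three things: the ethyl group, the ketene carbon C4 and the carbonyl carbon C3.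

A bond's progress is the share made of its change in Wiberg bond order from end to end of the path; the energies, electronic, in the gas phase, at B3LYP-D3(BJ)/def2-SVP, count from the minimum at the reactant end of the path. The step has a barrier of 34.7 kcal/mol and a reaction energy of +23.3 kcal/mol. At the saddle point O10-C7 measures 2.13 Å (bond order 0.21) and C7-C4 measures 2.18 Å (bond order 0.28). The 158 steps of its class, computed alike, have a median of 69% for how far the two breaking bonds have come at the saddle point, and eight of ten lie between 65% and 74%; here it is 74% on the mean: this step lies at the upper edge of that span, within a point of its end. Cut in two at their median reaction energy, +18.8 kcal/mol, these steps part so: the less uphill half has its saddle points at a median of 67%, the other half at 72%: in this class the bonds have come less far at the saddle points of the less uphill steps; this step is of the more uphill half. Three classes computed alike, in the order of their median reaction energies, each with that median and with the median of how far the bonds have come at its saddle points: 118 steps of the kind a 1,3-dipolar cycloaddition of a nitrile oxide to an alkyne: -76.2 kcal/mol, 18%; 614 steps of the kind a hetero-Diels-Alder reaction of a diene with a heterodienophile: -15.4 kcal/mol, 43%; this step's own class, 158 steps: +18.8 kcal/mol, 69%. Over the steps of this step's class the bond in O10-C7's place is the further along at the saddle point in 78 of every 100, the one in C7-C4's place in 0; in 22 the two are level or no call can be made; for this step no call can be made. A next step of this step's class has 5 points to allow for around the class's median: eight of ten or more of its steps keep within that; less far the less uphill that next step is.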